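`COC(=O)[N:6]=[N+:3]=[N-:5].CO/[CH:8]=[CH:2]/C>>COC(=O)[N:6]1[N:3]=[N:5][C@@H:8](OC)[C@@H:2]1C`

`COC(=O)[N:6]=[N+:3]=[N-:5].C/[CH:2]=[CH:8]/C>>COC(=O)[N:6]1[N:3]=[N:5][C@H:8](C)[C@H:2]1C`

The two reactions shown share their class: either one, taken from left to right as drawn, is a 1,3-dipolar cycloaddition of an azide to an alkene.

Same in both: the left-hand side holds two separate molecules. One is the azide, with the chain N6, N3, N5 and its ester group on N6. The other is an alkene whose double bond joins C2 and C8, with a methyl group on C2. The right-hand side holds one molecule, a five-membered ring of three nitrogens and two carbons. Going round it: N6 to N3, N3 to N5, N5 to C8, C8 to C2, and C2 to N6. For the methoxy member and the methyl member alike, N6-C2 forms and N5-C8 forms, and these two new bonds close the ring. N6-N3 drops to a single bond, and so does C2-C8. No atom is lost: the ring holds every atom of the two molecules on the left. The one group that differs is the one on C8: a methoxy group, bound through its oxygen, in the methoxy member, and a methyl group in the methyl member. On the left-hand side it sits right on the alkene carbon C8. On the right-hand side it sits on the ring carbon C8, the atom that carries the new N5-C8 bond.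

Gas phase and electronic energy are common to the four reaction energies; lower means further towards the negative; at 1.0 kcal/mol or less apart, two reaction energies are too close to call; for both members the reaction energy is taken between the separate, relaxed molecules of the two sides, right-hand side less left-hand side; structures are not part of the comparison: reactants and products are those optimised at B3LYP-D3(BJ)/def2-SVP for both levels.

For the reaction energy at B3LYP-D3(BJ)/def2-SVP the calculation returns -29.0 kcal/mol for the methoxy member and -31.1 kcal/mol for the methyl member; the difference comes to 2.1 kcal/mol, and the lower value belongs to the methyl member.

At ωB97M-V/def2-TZVP the methoxy member shows a reaction energy of -31.9 kcal/mol, the methyl member one of -33.4 kcal/mol, so that the methyl member lies 1.5 kcal/mol lower.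

The difference, the methyl member's reaction energy less the methoxy member's, is itself a reaction energy: that of a formal exchange, the methyl member's reaction run forwards and the methoxy member's run backwards.

As the level changes, the methoxy member's reaction energy shifts by -2.9 kcal/mol, the methyl member's by -2.3 kcal/mol: the difference goes from -2.1 kcal/mol to -1.5 kcal/mol, a change of 0.6 kcal/mol.

For 837 counted pairs from 758 reactions of the class, one reaction energy shifts by 2.8 kcal/mol and a pair's difference by 0.4 kcal/mol (median sizes); in eight pairs out of ten the difference changes by 1.0 kcal/mol at most; of 574 pairs with a lower member at B3LYP-D3(BJ)/def2-SVP, that member is still the lower at ωB97M-V/def2-TZVP in 482, the other one in 3, and the call is too close in 89; this pair was itself counted for the class.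

In the case of one more pair from this class, the difference at ωB97M-V/def2-TZVP can be put equal to the one at B3LYP-D3(BJ)/def2-SVP, a rule that is off by 1.0 kcal/mol or less eight times out of ten; in 482 of the 574 ranked pairs the lower member stays the same; one reaction energy alone shifts by 2.8 kcal/mol in the median, at least double the 0.4 kcal/mol of a difference; the accuracy of either level is not what these counts test.

This pair: a change of 0.6 kcal/mol in the difference, within the 1.0 kcal/mol that covers eight pairs in ten; the ranking is the same both times: the methyl member lies lower at B3LYP-D3(BJ)/def2-SVP and at ωB97M-V/def2-TZVP.

How often such an estimate holds was counted on some computed cases of the class; for further cases it may hold less often.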